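A: Take the drawn structures: `c1ccc(CNC(NS(=O)(=O)c2ccc([C:5]#[CH:4])cc2)=O)cc1.[N:6](c1ccc(OC)cc1)=[N+:1]=[N-:3]>>[n:1]1[n:6]([c:5]([cH:4][n:3]1)-c1ccc(cc1)S(NC(=O)NCc1ccccc1)(=O)=O)-c1ccc(OC)cc1`.

B: Which atoms react?

A: In the substrate, the alkyne carbons are C5, which carries the aryl ring, and the terminal C4. In the anisyl azide, N6 carries the anisyl ring, N1 is the central nitrogen and N3 is the terminal one. The new bonds are C4-N3 and C5-N6. As drawn, the step is a cycloaddition of an azide to a terminal alkyne that gives the 1,5-triazole.

B: What would someone reason from the structures?

A: The forecaster was shown the structures, the bonds that change, the method and the questions, but no number. It reasoned that bending the azide and the alkyne away from linearity would be the main cost. It expected the sulfonyl group to make the alkyne somewhat electron-poor and the methoxy group to make the azide somewhat electron-rich. That should give a small gain from donation of azide electrons into the alkyne, with no dramatic lowering of the barrier.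

B: Any further cost in that reasoning?

A: The forecaster reasoned that the contacts holding the two partners together would be partly lost at the transition state. It judged that loss to be a further penalty on the barrier.

B: And the two forming bonds?

A: The forecaster expected both to be long at the transition state. It argued that C4 would be easy to approach. It reasoned that attack there would place developing charge or radical character on C5, where the aryl ring could stabilise it. It expected C5 to be harder to approach beside the neighbouring aryl groups. It concluded that C4-N3 would be the shorter bond and C5-N6 the longer.

B: What stands behind the calculated numbers?

A: Behind the structures and energies stands a neural network potential, OrbMol v2. The potential mimics ωB97M-V/def2-TZVPD. Geometries and energies both include a correction from a small network taught on related steps at the potential's target DFT level. Gas-phase electronic energy is meant, measured from the two partners' complex.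

B: How much energy does the step release?

A: The computation yields an energy change of -61.4 kcal/mol between the two end minima.

B: How high is the climb?

A: The saddle point carries a 26.1 kcal/mol barrier. The blind guess of 22.0 kcal/mol for the barrier turned out 4.1 kcal/mol too low. Only one starting arrangement and conformer of the partners was followed.

B: Now the bonds.

A: GFN2-xTB supplied charges and Wiberg bond orders. The two new bonds show a C4-N3 bond order of 0.31 at the saddle point and a C5-N6 bond order of 0.21.

B: And C4-C5, N6-N1 and N1-N3?

A: The saddle point has a C4-C5 bond order of 2.52, an N6-N1 bond order of 1.45 and an N1-N3 bond order of 2.06.

B: What are the new bonds like in the product?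

A: The product has a C4-N3 length of 1.35 Å at the product end and C5-N6 at 1.36 Å at the product end.

B: Then the distances at the saddle point.

A: The computed structure shows C4-N3 of length 2.08 Å at the saddle point. The forecast of 2.03 Å for C4-N3 was 0.05 Å too short.

B: And the other bond?

A: The computed geometry shows C5-N6 of length 2.17 Å at the transition state. The guess of 2.27 Å for C5-N6 ended up 0.10 Å too long.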